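`Fc1ccccc1[C:6]#[N+:4][O-:7].COC(=O)[C:1]#[C:9]C(F)(F)F`

The reacting carbon C6 of `Fc1ccccc1[C:6]#[N+:4][O-:7]` carries a phenyl ring with a fluorine ortho to C6; it is triply bonded to N4, which bears a formal positive charge and is bonded to O7, which bears a formal negative charge. In `COC(=O)[C:1]#[C:9]C(F)(F)F` the triple bond C1-C9 stands between two carbons that each carry one group: a methyl ester on C1 and a trifluoromethyl group on C9. The product side holds one molecule, `COC(=O)[c:1]1[c:6](-c2ccccc2F)[n:4][o:7][c:9]1C(F)(F)F`. The step drawn here, read from left to right, is a 1,3-dipolar cycloaddition of a nitrile oxide to an alkyne. Two bonds form. C6-C1 links the carbon of the nitrile oxide that bears the fluorophenyl ring to the alkyne carbon that bears the ester group. O7-C9 links the oxygen of the nitrile oxide to the alkyne carbon that bears the trifluoromethyl group. These two new bonds close a five-membered ring of C1, C6, N4, O7 and C9. No bond between labelled atoms is gone on the product side. C6-N4 is drawn triple in the nitrile oxide and C1-C9 triple in the alkyne, and in the product each is a bond of the ring. The product is drawn with no formal charges, and N4 carries no substituent. In the ring, the two heteroatoms stand side by side. C1 lies between C6 and C9, so the ester group has the fluorophenyl ring on one neighbouring carbon and the trifluoromethyl group on the other. Reaction energies are differences between the separate, relaxed molecules of the two sides; electronic energies in the gas phase are used throughout; the geometries come from B3LYP-D3(BJ)/def2-SVP and stay the same at both levels. At B3LYP-D3(BJ)/def2-SVP this step's reaction energy is -84.5 kcal/mol; at B3LYP-D3(BJ)/def2-TZVP it is -77.0 kcal/mol; the shift is +7.5 kcal/mol. In this class, with 231 steps counted, the same change of level shifts the reaction energy by +6.5 kcal/mol in the median, by +5.4 kcal/mol to +7.7 kcal/mol in eight of ten; this step, one of those counted, lies inside that span. For a further step in this class, add 6.5 kcal/mol to its reaction energy at B3LYP-D3(BJ)/def2-SVP to estimate the one at B3LYP-D3(BJ)/def2-TZVP; the margin is 1.2 kcal/mol, that span's farthest reach from its median; what the margin covers is the shift's spread among the counted steps, not the error of either level. On this step: -84.5 kcal/mol plus 6.5 kcal/mol gives -78.0 kcal/mol; at B3LYP-D3(BJ)/def2-TZVP the calculation gives -77.0 kcal/mol; the difference, 1.0 kcal/mol, is inside the margin. This step's reaction energy is better taken from ωB97M-V/def2-TZVP, which on the same geometries gives -89.0 kcal/mol.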